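`[CH:3]#[N+:6][NH-:9].CC(C)(C)OC(=O)[CH:4]=[CH2:5]`

How far along its path does the saddle point of this step lie, and does the step go with its class?

At the saddle point the bonds change inside a ring of five reacting atoms, C3, N6, N9, C4 and C5, and the reaction as drawn shows where each of them comes from: `[CH:3]#[N+:6][NH-:9].CC(C)(C)OC(=O)[CH:4]=[CH2:5]>>CC(C)(C)OC(=O)[C@@H:4]1[NH:9][N:6]=[CH:3][CH2:5]1`. As drawn, from left to right, this step is a 1,3-dipolar cycloaddition of a nitrile imine to an alkene.

Take the partners one at a time. The nitrile imine `[CH:3]#[N+:6][NH-:9]` is a chain of three heavy atoms and nothing more. C3 at one end carries a single hydrogen and is joined to N6 by a triple bond. N6 in the middle bears a formal positive charge and no substituent. N9 at the other end bears a formal negative charge and one hydrogen. Every position on this chain that could hold a substituent holds hydrogen.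

The alkene `[CH2:5]=[CH:4]C(=O)OC(C)(C)C` brings the two carbons C4 and C5. C5 is a methylene end with two hydrogens. C4 carries one hydrogen and the ester group, whose carbonyl carbon is bonded directly to C4 and whose single-bonded oxygen carries a tert-butyl group. The ester group therefore stands on one of the reacting atoms, and the other alkene carbon bears hydrogens alone.

Now read across the arrow. Two bonds form: C3-C5 is a new bond between the carbon end of the chain and the methylene end, and N9-C4 is a new bond between the nitrogen end and the carbon that holds the ester group. C5-C4 drops to a single bond. C3-N6, triple as drawn in the nitrile imine, is a double bond in the product. N6 and N9 are drawn joined by a single bond on both sides of the arrow, and both formal charges are gone from the product. No atom loses a neighbour that it had in the reactants.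

The product `CC(C)(C)OC(=O)[C@H:4]1[CH2:5][CH:3]=[N:6][NH:9]1` is a ring of five atoms, running C4, N9, N6, C3, C5 and back to C4. N9 keeps its hydrogen, C3 keeps its hydrogen, and C5 is a methylene group between C3 and C4. C4 holds the ester group and is drawn with one defined configuration. In the transition state the ester's carbonyl group is s-cis to the reacting C5-C4 double bond.

A bond's progress is the share made of its change in Wiberg bond order from end to end of the path; the energies, electronic, in the gas phase, at B3LYP-D3(BJ)/def2-SVP, count from the complex of the two partners. 7.5 kcal/mol is the barrier, -54.5 kcal/mol the reaction energy. The saddle point has C3-C5 at 2.25 Å (bond order 0.29) and N9-C4 at 2.54 Å (bond order 0.17). There the two forming bonds have come 23% of their way on the mean; in its class, 273 steps computed alike, the median is 23% and eight of ten lie between 19% and 26%: this step lies inside that span. These steps split at their median reaction energy, -56.0 kcal/mol: the more downhill half has its saddle points at a median of 22%, the other half at 25%: in this class the bonds have come less far at the saddle points of the more downhill steps; this step is of the less downhill half. Its class beside two others computed alike, in the order of their median reaction energies; each gives that median and the median of how far the bonds have come at the saddle points: this step's class, 273 steps: -56.0 kcal/mol, 23%; a 1,3-dipolar cycloaddition of a diazo compound to an alkene, 657 steps: -23.3 kcal/mol, 34%; a 1,5-shift of an acyl group between the two oxygens of an enol ester of a 1,3-dicarbonyl compound, 73 steps: +0.3 kcal/mol, 50%. A next step of this step's class has 4 points to allow for around the class's median: eight of ten or more of its steps keep within that; less far the more downhill that next step is. At the more reliable ωB97M-V/def2-TZVP the median reaction energy for the 1,3-dipolar cycloaddition of a diazo compound to an alkene would be about -31 kcal/mol in place of -23.3 kcal/mol.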